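Which bonds have to be made and which have to be broken in `[CH:9]#[N+:8][O-:3].COC(=O)[C:4]#[N:1]>>COC(=O)[c:4]1[o:3][n:8][cH:9][n:1]1`?

The step drawn here, read from left to right, is a 1,3-dipolar cycloaddition of a nitrile oxide to a nitrile.

Two bonds form, C9-N1 and O3-C4, and no bond breaks: as drawn, no atom leaves its partner. The triple bonds C9-N8 and N1-C4 of the two starting molecules stand as ring bonds on the right. Take the left side one molecule at a time. In `[CH:9]#[N+:8][O-:3]`, three atoms other than hydrogen form a chain: C9 carries one hydrogen and a triple bond to N8, N8 carries a formal positive charge, and O3, at the end of the chain, carries a formal negative charge. In its partner, `COC(=O)[C:4]#[N:1]`, C4 is triply bonded to N1 and singly bonded to the carbonyl carbon of a methyl ester group. The right side is one neutral molecule, `COC(=O)[c:4]1[n:1][cH:9][n:8][o:3]1`, a five-membered ring with the ester group attached. Going round it, the ring atoms are C4, O3, N8, C9 and N1.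

Only the level of the energy changes: the geometries are those of B3LYP-D3(BJ)/def2-SVP; by reaction energy is meant the difference between the separate, relaxed molecules of the two sides; the energies are electronic, in the gas phase. From M06-2X/def2-TZVP to ωB97M-V/def2-TZVP this step's reaction energy goes from -58.6 kcal/mol to -61.0 kcal/mol, a shift of -2.4 kcal/mol. Within the class, over 66 counted steps, the same change of level shifts the reaction energy by -3.9 kcal/mol in the median, by -4.5 kcal/mol to -2.7 kcal/mol in eight of ten; among those counted, this step lies over that span. As to a further step of the class, take 3.9 kcal/mol off the value at M06-2X/def2-TZVP, and the result estimates its reaction energy at ωB97M-V/def2-TZVP, with a margin of 1.2 kcal/mol (how far the span above reaches from its median); what the margin covers is the shift's spread among the counted steps, not the error of either level. Worked on this step, -58.6 kcal/mol less 3.9 kcal/mol makes -62.5 kcal/mol; the value computed at ωB97M-V/def2-TZVP is -61.0 kcal/mol, a gap of 1.5 kcal/mol, outside the margin.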